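Look first at the groups around the reacting atoms in `C/[C:6](=[CH:9]/[C:3](c1cccc(F)c1)=[O:5])[O:7][SiH3:8]>>C[C:6](/[CH:9]=[C:3](/c1cccc(F)c1)[O:5][SiH3:8])=[O:7]`. On the left, the silyl group Si8, with three hydrogens on silicon, sits on O7. O7 sits on C6, and C6 also carries the methyl group. C6 is joined through C9, which bears one hydrogen, to C3. C3 holds the carbonyl oxygen O5 and a phenyl ring with fluorine at the meta position. On the right, the silyl group sits on O5, and O7 is the carbonyl oxygen of a methyl ketone. O5-Si8 forms and O7-Si8 breaks. C6-O7 rises to a double bond, and C3-C9 rises to a double bond. O5-C3 drops to a single bond, and C9-C6 drops to a single bond.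

As drawn, from left to right, this step is a 1,5-shift of a silyl group between the two oxygens of a silyl enol ether of a 1,3-dicarbonyl compound.

The forecaster pictured Si8 bridging both oxygens at the saddle point. It reasoned that the oxygens would already be well placed in the conjugated frame. The forecaster thought the shift should go easily because silicon would take on a fifth neighbour readily. It expected no burden from a silyl group with only hydrogens on it. The forecaster inferred a figure for the barrier from these points.

For the balance between the two isomers, the forecaster reasoned that a carbonyl on the aryl ring would gain more from conjugation than an enol ether double bond on that ring. It expected the meta fluorine to lean the same way. The forecaster concluded that the product should be the less stable isomer.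

Now for the climb itself. Energies are given in electronic energy at ωB97M-V/def2-TZVP//B3LYP-D3(BJ)/def2-SVP in the gas phase, unless something else is named, and a barrier is counted from the reactant at its lowest located minimum. The calculation arrives at a barrier of 4.7 kcal/mol in electronic energy above the reactant at its lowest located minimum at ωB97M-V/def2-TZVP//B3LYP-D3(BJ)/def2-SVP in the gas phase. The blind forecast of 13.0 kcal/mol for the barrier in electronic energy above the reactant at its lowest located minimum at ωB97M-V/def2-TZVP//B3LYP-D3(BJ)/def2-SVP in the gas phase came out 8.3 kcal/mol too high.

The same structures can be taken through other levels. The barrier in electronic energy above the reactant at its lowest located minimum in the gas phase, always with the saddle point and the minima on both sides as optimised at B3LYP-D3(BJ)/def2-SVP, comes to 4.6 kcal/mol at B3LYP-D3(BJ)/def2-SVP, 4.2 kcal/mol at B3LYP/6-31G(d), 4.0 kcal/mol at B3LYP-D3(BJ)/6-31G(d), 3.4 kcal/mol at PBE0-D3(BJ)/def2-TZVP and 4.7 kcal/mol at ωB97M-V/def2-TZVP. Each of these can then be set beside the level that made the geometries. Going from B3LYP-D3(BJ)/def2-SVP to B3LYP/6-31G(d)//B3LYP-D3(BJ)/def2-SVP, in electronic energy in the gas phase, moves the barrier, counted from the reactant at its lowest located minimum, by 0.4 kcal/mol, which counts as about the same. Next, going from B3LYP-D3(BJ)/def2-SVP to B3LYP-D3(BJ)/6-31G(d)//B3LYP-D3(BJ)/def2-SVP, in electronic energy in the gas phase, moves the barrier, counted from the reactant at its lowest located minimum, by 0.6 kcal/mol, which counts as about the same. Then, going from B3LYP-D3(BJ)/def2-SVP to PBE0-D3(BJ)/def2-TZVP//B3LYP-D3(BJ)/def2-SVP, in electronic energy in the gas phase, lowers the barrier, counted from the reactant at its lowest located minimum, by 1.2 kcal/mol.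

That leaves where the step leads, with the silyl group on O5. The step ends on a 0.3 kcal/mol reaction energy in electronic energy between the minima at the two ends of the path at ωB97M-V/def2-TZVP//B3LYP-D3(BJ)/def2-SVP in the gas phase. The path shows a 0.5 kcal/mol reaction energy in electronic energy between the minima at the two ends of the path at B3LYP-D3(BJ)/def2-SVP in the gas phase. The isomers have a 0.3 kcal/mol reaction energy in electronic energy between the separate, relaxed molecules of the two sides at ωB97M-V/def2-TZVP//B3LYP-D3(BJ)/def2-SVP in the gas phase. The blind forecast of 1.5 kcal/mol for the reaction energy in electronic energy between the separate, relaxed molecules of the two sides at ωB97M-V/def2-TZVP//B3LYP-D3(BJ)/def2-SVP in the gas phase came out 1.2 kcal/mol too high, which counts as a hit.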